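`CS[C:1](=[S:8])[O:3][CH2:4][C@H:7](F)C=O`

A fluorine atom, a formyl group and the hydrogen H7 sit on C7 of the reactant, which makes C7 a stereocentre. Next to it stands the methylene carbon C4, which carries O3 of a dithiocarbonate ester; C1 of that ester bears the thione sulfur S8 and a methylthio group. The reaction as drawn is `CS[C:1](=[S:8])[O:3][CH2:4][C@H:7](F)C=O>>CS[C:1]([SH:8])=[O:3].O=C[C:7](F)=[CH2:4]`. As drawn, from left to right, this step is a Chugaev elimination. One molecule, the fluorinated aldehyde `CS[C:1](=[S:8])[O:3][CH2:4][C@H:7](F)C=O`, stands on the reactant side. The product side holds two: `CS[C:1](=[O:3])[SH:8]`, the methyl monoester of dithiocarbonic acid, and `[CH2:4]=[C:7](F)C=O`, alpha-fluoroacrolein. H7 passes from C7 to S8: the H7-S8 bond forms and the H7-C7 bond breaks. The C4-O3 bond breaks as well, and this parts the ester fragment from the carbon chain. C7-C4 rises to a double bond, with C4 as its methylene end. O3-C1 rises to a double bond, and C1-S8 drops to a single bond. S8 bears the former H7 as a thiol group on the product side, and the stereocentre at C7 is gone. By reaction energy is meant the difference between the separate, relaxed molecules of the two sides; the two levels differ in how the energy is computed, not in the structures: the geometries are those of B3LYP-D3(BJ)/def2-SVP; the comparison is of electronic energies in the gas phase. This step's reaction energy is 9.1 kcal/mol at B3LYP-D3(BJ)/def2-SVP and 5.2 kcal/mol at B3LYP-D3(BJ)/def2-TZVP: a shift of -3.9 kcal/mol. In this class, with 224 steps counted, the median shift is -6.0 kcal/mol, with eight of ten between -7.4 kcal/mol and -5.0 kcal/mol; this step is among those counted and lies over that span. For a further step of this class, take 6.0 kcal/mol off its reaction energy at B3LYP-D3(BJ)/def2-SVP to estimate the one at B3LYP-D3(BJ)/def2-TZVP, allowing 1.4 kcal/mol, as far as that span reaches from the median; it is the shift's spread that the margin measures: how near either level comes to the true value is another matter. For this step the rule yields 9.1 kcal/mol less 6.0 kcal/mol, that is 3.1 kcal/mol; the calculation at B3LYP-D3(BJ)/def2-TZVP has 5.2 kcal/mol; the two values lie 2.1 kcal/mol apart, outside the margin; if the 6.0 kcal/mol is left out, the gap comes to 3.9 kcal/mol.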